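Bonds to make and break, straight off `CS(=O)(=O)O[B:1](OS(C)(=O)=O)[CH2:4][C:5](C)=[O:3]>>CS(=O)(=O)O[B:1](OS(C)(=O)=O)[O:3][C:5](C)=[CH2:4]`: B1-O3 is the new bond and B1-C4 is the one lost.

The step drawn here, read from left to right, is a 1,3-shift of boron from carbon to oxygen in an alpha-boryl ketone.

Left side: C5 is the carbonyl carbon, double-bonded to O3, and it carries a methyl group and C4. C4 is a methylene with two hydrogens, and its remaining bond goes to B1. B1 has three neighbours: C4 and two oxygens. Each of those two oxygens belongs to a methanesulfonate group, linking boron to a sulfur that bears a methyl group and two other oxygens.

Right side: a boron enolate. B1 has three oxygen neighbours here, namely the two methanesulfonate oxygens and O3. O3 is now bonded to both B1 and C5. C5-O3 drops to a single bond, and C4-C5 rises to a double bond. C4 ends up as a terminal methylene, bonded to C5 and its two hydrogens.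

Read along the chain, the reactant runs B1, C4, C5, O3; the product runs C4, C5, O3, B1, with boron at the oxygen end. The two sides are isomers. Neither molecule contains a ring, and neither carries a formal charge.

Reaction energies are differences between the reactant and the product, each at its lowest located minimum; both levels are run on one set of geometries, from B3LYP-D3(BJ)/def2-SVP; the comparison is of electronic energies in the gas phase.

From M06-2X/def2-TZVP to ωB97M-V/def2-TZVP this step's reaction energy goes from -12.9 kcal/mol to -9.6 kcal/mol, a shift of +3.3 kcal/mol.

For this class (68 counted steps), the median shift is +2.8 kcal/mol, with eight of ten between +2.5 kcal/mol and +3.6 kcal/mol; among those counted, this step lies inside that span.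

With a further step of this class in hand, add 2.8 kcal/mol to its reaction energy at M06-2X/def2-TZVP to estimate the one at ωB97M-V/def2-TZVP, give or take 0.8 kcal/mol (how far the span above reaches from its median); the margin tells how well the one level can stand in for the other in this class, not how accurate either is.

On this step: -12.9 kcal/mol plus 2.8 kcal/mol gives -10.1 kcal/mol; at ωB97M-V/def2-TZVP the calculation gives -9.6 kcal/mol; 0.5 kcal/mol apart, inside the margin.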